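The methyl member: `C/[N+:7]([CH2-:8])=[CH:4]\C#N.C[CH:5]=[CH2:9]>>C[N:7]1[CH2:8][CH2:9][C@H:5](C)[C@@H:4]1C#N`

The pentafluoroethyl member: `C/[N+:7]([CH2-:8])=[CH:4]\C#N.FC(F)(F)C(F)(F)[CH:5]=[CH2:9]>>C[N:7]1[CH2:8][CH2:9][C@H:5](C(F)(F)C(F)(F)F)[C@@H:4]1C#N`

One class holds both reactions shown: taken from left to right as drawn, either one is a 1,3-dipolar cycloaddition of an azomethine ylide to an alkene.

One change separates the two: the methyl group on C5 in the methyl member is a pentafluoroethyl group in the pentafluoroethyl member. The left-hand side of each reaction holds two molecules. One is the same ylide in both: N7 carries a formal plus charge and a double bond to C4, which bears the cyano group, and a single bond to C8, a methylene end with a formal minus charge. The other is a terminal alkene, with its double bond between C5 and C9; C9 is the methylene end, and C5 bears the varied group. The right-hand side of each reaction is one molecule with a five-membered ring of one nitrogen and four carbons. Going round it: N7, C8, C9, C5, C4, and back to N7. The new bonds are C4-C5 and C8-C9, both between the two molecules of the left-hand side. C5-C9 drops to a single bond. The double bond at the ylide nitrogen is a single bond on the right-hand side, and the formal charges on N7 and C8 are gone. The varied group sits directly on C5 on both sides, on an atom whose bonds change. On the right-hand side C5 is a ring atom bonded to C4 and C9.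

Which member has the lower, that is the more negative, reaction energy is said only for differences above 1.0 kcal/mol; the four reaction energies are electronic energies, computed at B3LYP-D3(BJ)/def2-SVP; either member's reaction energy is a difference between the separate, relaxed molecules of the two sides: right-hand side less left-hand side; structures are not part of the comparison: reactants and products are the gas-phase ones in both media. Taken in the gas phase, the reaction energy is -56.8 kcal/mol in the methyl member's case and -59.3 kcal/mol in the pentafluoroethyl member's: a difference of 2.5 kcal/mol, and the pentafluoroethyl member lies lower. The methyl member has a reaction energy of -54.5 kcal/mol in a conductor-like polarizable continuum model of toluene, the pentafluoroethyl member one of -56.9 kcal/mol; the pentafluoroethyl member's reaction energy is the lower of the two, by 2.4 kcal/mol. The difference, the pentafluoroethyl member's reaction energy less the methyl member's, is what a formal exchange would cost or give: the pentafluoroethyl member's reaction forwards together with the methyl member's backwards. The shifts from the gas phase to the conductor-like model of toluene are +2.3 kcal/mol (the methyl member) and +2.4 kcal/mol (the pentafluoroethyl member); the difference reads -2.5 kcal/mol in the gas phase and -2.4 kcal/mol in the conductor-like model of toluene and so changes by 0.1 kcal/mol. Within the class (381 counted pairs from 354 reactions), the median sizes are 2.3 kcal/mol for the shift of a reaction energy and 0.3 kcal/mol for the change of a difference; in eight pairs out of ten the change stays at 0.5 kcal/mol or less; for the 298 pairs that can be ranked in the gas phase, the ranking in the conductor-like model of toluene is the same in 288, reversed in none and too close to call in 10; this pair was itself counted. If the pair is a new one of this class, the difference in the gas phase serves as the estimate in the conductor-like model of toluene, to within 0.5 kcal/mol eight times out of ten; the ranking is kept in 288 of 298 ranked pairs; single reaction energies are shifted at least twice as much, 2.3 kcal/mol against 0.3 kcal/mol in the median; the 0.5 kcal/mol reflects how the differences scatter, not how accurate the continuum model is. Held against that rule, this pair's difference changes by 0.1 kcal/mol, within the rule's 0.5 kcal/mol; and the pentafluoroethyl member keeps the lower reaction energy from the gas phase to the conductor-like model of toluene.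

How often such an estimate holds was counted on some computed cases of the class; for further cases it may hold less often.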